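`CN1C[C:5]1([CH3:4])[CH:7](N)[CH:1]=[O:8]`

You have one bond to make, O8-H4, and two to break, C4-H4 and C5-C7, in this reaction: `CN1C[C:5]1([CH3:4])[CH:7](N)[CH:1]=[O:8]>>CN1C[C:5]1=[CH2:4].N/[CH:7]=[CH:1]/[OH:8]`. The steps classed with this one are steps that start from one molecule, taken from two public data sets and computed anew; they share one pattern of bonds with it: a hydrogen-oxygen bond forms, a carbon-carbon bond breaks, a carbon-hydrogen bond breaks, two carbon-carbon single bonds become double bonds and a carbon-oxygen double bond becomes a single bond. The class takes in which changing bonds share an atom and leaves out all else in a structure; in size the members go up to 10 non-hydrogen atoms.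

What is the starting molecule? It is a three-membered aziridine ring of one nitrogen and two carbons, with a methyl group on the nitrogen, a ring methylene and the ring carbon C5, which bears no hydrogen. What sits on C5? Two substituents outside the ring: the methyl carbon C4, which holds H4 and two other hydrogens, and the side-chain carbon C7. C7 bears one hydrogen and an amino group and is joined to C1. C1 is an aldehyde carbon, with one hydrogen and a double bond to O8. Where does H4 end up? On O8, the aldehyde oxygen. At the saddle point the reacting atoms H4, O8, C1, C7, C5 and C4 form a ring of six atoms.

What comes out? Two molecules. In `[CH2:4]=[C:5]1CN1C`, C5-C4 rises to a double bond, and C4 is now a methylene end on the ring. In `N/[CH:7]=[CH:1]/[OH:8]`, C1-C7 rises to a double bond and C1-O8 drops to a single bond, which makes this product an enol, with the amino group on C7 and the hydroxyl group on C1 trans across the new double bond.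

Barriers from the minimum at the reactant end of the path, in electronic energy, in the gas phase, on geometries optimised at B3LYP-D3(BJ)/def2-SVP. 54.0 kcal/mol at B3LYP/def2-SVP, 53.6 kcal/mol at B3LYP-D3(BJ)/def2-SVP: this step's barrier moves by -0.4 kcal/mol between the two. That move has a median of -0.8 kcal/mol in its class (32 steps computed alike) and runs from -1.2 kcal/mol to -0.2 kcal/mol in eight of ten: this step lies inside that span. Take the barrier at B3LYP/def2-SVP of a next step computed alike and add the median of its class; the barrier at B3LYP-D3(BJ)/def2-SVP should lie within 0.6 kcal/mol of that: it held in eight of ten or more of these steps. Two distances for this step: 0.4 kcal/mol between its barriers at B3LYP/def2-SVP and at B3LYP-D3(BJ)/def2-SVP as they stand, 0.4 kcal/mol once the median is added (53.2 kcal/mol): the latter is within the allowance. This step belongs to the 32 steps counted.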